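At the two carbons that have to join, I see a chlorine on the end of one alkene arm and a trifluoromethyl group on the end of the other: `[OH+]=C(/[CH:2]=[CH:7]/Cl)/[CH:6]=[CH:5]/C(F)(F)F>>OC1=[CH:6][C@@H:5](C(F)(F)F)[C@H:7](Cl)[CH+:2]1`. As drawn, from left to right, this step is a Nazarov cyclisation.

Start with the left side. The starting material is a cation: a carbonyl group protonated on oxygen, with the formal positive charge drawn on that oxygen. The carbon of this group carries no label here, and I will call it the central carbon. It holds two alkenyl arms. One arm runs from C2 to C7, with C2 bonded to the central carbon. C7 bears the chlorine and one hydrogen, and C2 bears one hydrogen and no other group. The second arm runs from C6 to C5, with C6 bonded to the central carbon. C5 bears the trifluoromethyl group and one hydrogen, and C6 bears one hydrogen and no other group. Both arms are therefore built the same way, and they differ in the group at the outer end: chlorine directly on C7, trifluoromethyl directly on C5. Next to each of these outer carbons sits an inner carbon with a hydrogen on it, and next to those sits the central carbon with its oxygen.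

Now the changes. The C7-C5 bond forms, joining the outer ends of the two arms. C7-C2 drops to a single bond, and C6-C5 drops to a single bond. One bond forms and none breaks.

The right side is a closed carbocycle, and the ring as drawn is five-membered. Going round it, one passes the central carbon, C6, C5, C7, C2 and returns to the central carbon. The oxygen is now a neutral hydroxy group on the central carbon, and the ring's double bond is drawn between that carbon and C6. The positive charge is drawn on C2, which stands between the central carbon and C7. The chlorine stays on C7 and the trifluoromethyl group stays on C5, and each of these two carbons keeps its hydrogen and is drawn as a stereocentre.

Energies are electronic, at B3LYP-D3(BJ)/def2-SVP in the gas phase, counted from the minimum at the reactant end of the path; how far a bond has come means the share made of its change in Wiberg bond order between the path's two ends. The step has a barrier of 22.5 kcal/mol and a reaction energy of +8.5 kcal/mol. The saddle point has C7-C5 at 2.02 Å (bond order 0.47). 48%: so far the forming bond has come at the saddle point; over 139 steps of the class, computed alike, the median is 41%, and the middle eight tenths run from 33% to 51%: this step lies inside that span. Cut in two at their median reaction energy, -5.5 kcal/mol, these steps part so: the half with the lower reaction energies has its saddle points at a median of 36%, the other half at 46%: in this class the bonds have come less far at the saddle points of the steps with the lower reaction energies; this step is of the half with the higher reaction energies. Its class beside two others computed alike, in the order of their median reaction energies; each gives that median and the median of how far the bonds have come at the saddle points: 177 steps of the kind an epoxidation of an alkene by a peracid (the Prilezhaev reaction): -53.6 kcal/mol, 27%; 56 steps of the kind a 1,3-dipolar cycloaddition of a nitrile oxide to a carbonyl group: -28.4 kcal/mol, 30%; this step's own class, 139 steps: -5.5 kcal/mol, 41%. Within 10 points of the median of this step's class: there lie eight of ten or more of its steps, and so much a next step of the class has to allow for; less far the lower that next step's reaction energy.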